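At the reactant end of the path stand two molecules, and this case is best read from them: `C[C:7]#[N+:6][S-:4].COC[CH:2]=[C:5](C)C>>COC[C@@H:2]1[S:4][N:6]=[C:7](C)[C:5]1(C)C`. The step drawn here, read from left to right, is a 1,3-dipolar cycloaddition of a nitrile sulfide to an alkene.

In the left-hand molecule, three atoms form a chain. C7 carries a methyl group and is drawn with a triple bond to N6, which bears the formal positive charge, while S4 at the other end of the chain bears the formal negative charge. In the second molecule, C2 and C5 share a double bond. C2 carries one hydrogen and a methoxymethyl group; C5 carries two methyl groups and no hydrogen.

The product as drawn holds a five-membered ring of one sulfur, one nitrogen and three carbons, and it bears no formal charges. Reading the two sides against each other, two bonds form: C7-C5 and S4-C2. Each end of the chain thus meets one alkene carbon, C7 meeting C5 and S4 meeting C2. C5-C2 drops to a single bond, and C7-N6 is drawn triple on the left and double on the right. S4 and N6 stay bonded, so the whole chain ends up inside the ring. C5 ends up bonded to four carbons, and C2 becomes a stereocentre that keeps its hydrogen and its side chain.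

The drawing supplies atoms and bonds; energies and distances along the path have to come from the calculation. For what follows, the level is B3LYP-D3(BJ)/def2-SVP in the gas phase and the energies are given in electronic energy, unless something else is named; a barrier is counted from the complex of the two partners. Throughout, the bond orders are of Wiberg's kind, in the IAO basis.

The pairs to look at are C7 with C5 and S4 with C2: at 2% of the stretch of the path in which the bonds change the electronic energy at B3LYP-D3(BJ)/def2-SVP in the gas phase is 8.1 kcal/mol above the complex of the two partners, with C7-C5 at 2.70 Å (bond order 0.04), S4-C2 at 2.92 Å (0.06).

Where does the transition state lie? The transition state lies at 34% of the stretch of the path in which the bonds change. How far have the bond changes come there? Judged by how far the bond changes have come at the transition state, 29% on average (under 40% early, over 60% late), the transition state is early; the per cent of the stretch says where it lies on the way, which is another measure. How high does the energy stand at that saddle point? The climb comes out as a 14.2 kcal/mol barrier in electronic energy above the complex of the two partners at B3LYP-D3(BJ)/def2-SVP in the gas phase. Beside it stands a 16.9 kcal/mol barrier in electronic energy above the complex of the two partners at ωB97M-V/def2-TZVP//B3LYP-D3(BJ)/def2-SVP in the gas phase. The path runs in one stage.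

Past the saddle point, the atoms to read again are C7 with C5 and S4 with C2: at 98% of the stretch of the path in which the bonds change the electronic energy at B3LYP-D3(BJ)/def2-SVP in the gas phase is 21.9 kcal/mol below the complex of the two partners, with C7-C5 at 1.57 Å (bond order 0.94), S4-C2 at 2.14 Å (0.86). At 98% of that stretch the path is not yet at its end: the energy there lies 13.1 kcal/mol above the minimum at the product end of the path. The calculation gives a reaction energy of -35.0 kcal/mol in electronic energy between the minima at the two ends of the path at B3LYP-D3(BJ)/def2-SVP in the gas phase. This step's reaction energy is better taken from ωB97M-V/def2-TZVP, which on the same geometries gives -44.9 kcal/mol.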